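Question: for the reaction `C1CC1[NH2+:7][BH3-:8].CC/[CH:6]=[N:3]/C>>C1CC1[NH:7][BH2:8].CC[CH2:6][NH:3]C`, how high is the barrier at each level of theory, and how far does each number lie from the one at the level of the optimised structures?

H7-N3 and H8-C6 have to be made, and H7-N7 and B8-H8 have to be broken. H7 starts on N7 and ends on N3; H8 starts on B8 and ends on C6. C6-N3, drawn double on the left, drops to a single bond. The step drawn here, read from left to right, is a transfer of two hydrogens from an amine borane to an imine.

On the left N7 carries a formal positive charge and B8 a formal negative charge; on the right both are neutral as drawn. N7 also bears a three-membered carbon ring, and none of the ring's bonds changes. C6 bears an ethyl group and N3 a methyl group, and both groups stay where they are.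

The saddle point and the minima on both sides were optimised at B3LYP-D3(BJ)/def2-SVP, and every other level is a single point on those structures. Which of the two hydrogens has travelled further at the saddle point? How high is the barrier at the level of the optimisation, and what reaction energy goes with it? What do the other levels give for these two quantities?

The setting, unless another is named: electronic energy, B3LYP-D3(BJ)/def2-SVP, the gas phase, with a barrier measured from the separated molecules. For this step the calculation gives a 7.4 kcal/mol barrier at B3LYP-D3(BJ)/def2-SVP in the gas phase, in electronic energy, above the separated molecules. For the reaction as a whole there is a -25.7 kcal/mol reaction energy at B3LYP-D3(BJ)/def2-SVP in the gas phase, in electronic energy, between the separate, relaxed molecules of the two sides.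

Take first the level that shares its functional with the optimisation, B3LYP-D3(BJ)/6-31G(d). The single point there yields a 9.8 kcal/mol barrier at B3LYP-D3(BJ)/6-31G(d)//B3LYP-D3(BJ)/def2-SVP in the gas phase, in electronic energy, above the separated molecules. The two sides of the reaction are separated by a -24.2 kcal/mol reaction energy at B3LYP-D3(BJ)/6-31G(d)//B3LYP-D3(BJ)/def2-SVP in the gas phase, in electronic energy, between the separate, relaxed molecules of the two sides. With B3LYP-D3(BJ)/def2-SVP as the reference, B3LYP-D3(BJ)/6-31G(d)//B3LYP-D3(BJ)/def2-SVP gives a barrier, counted from the separated molecules, that is 2.4 kcal/mol higher, in electronic energy in the gas phase.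

A second functional comes in with M06-2X/6-31G(d). This single point supplies a 12.5 kcal/mol barrier at M06-2X/6-31G(d)//B3LYP-D3(BJ)/def2-SVP in the gas phase, in electronic energy, above the separated molecules. The reaction as a whole comes out with a -25.7 kcal/mol reaction energy at M06-2X/6-31G(d)//B3LYP-D3(BJ)/def2-SVP in the gas phase, in electronic energy, between the separate, relaxed molecules of the two sides. With B3LYP-D3(BJ)/def2-SVP as the reference, M06-2X/6-31G(d)//B3LYP-D3(BJ)/def2-SVP gives a barrier, counted from the separated molecules, that is 5.1 kcal/mol higher, in electronic energy in the gas phase.

The same functional with another basis set is M06-2X/6-311+G(d,p). Here the saddle point stands at a 12.5 kcal/mol barrier at M06-2X/6-311+G(d,p)//B3LYP-D3(BJ)/def2-SVP in the gas phase, in electronic energy, above the separated molecules. The two sides of the reaction are separated by a -27.1 kcal/mol reaction energy at M06-2X/6-311+G(d,p)//B3LYP-D3(BJ)/def2-SVP in the gas phase, in electronic energy, between the separate, relaxed molecules of the two sides. With B3LYP-D3(BJ)/def2-SVP as the reference, M06-2X/6-311+G(d,p)//B3LYP-D3(BJ)/def2-SVP gives a barrier, counted from the separated molecules, that is 5.1 kcal/mol higher, in electronic energy in the gas phase.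

A third functional closes the series, at ωB97X-D/6-311+G(d,p). The single point on the saddle point structure yields a 12.0 kcal/mol barrier at ωB97X-D/6-311+G(d,p)//B3LYP-D3(BJ)/def2-SVP in the gas phase, in electronic energy, above the separated molecules. For the reaction as a whole there is a -27.1 kcal/mol reaction energy at ωB97X-D/6-311+G(d,p)//B3LYP-D3(BJ)/def2-SVP in the gas phase, in electronic energy, between the separate, relaxed molecules of the two sides. With B3LYP-D3(BJ)/def2-SVP as the reference, ωB97X-D/6-311+G(d,p)//B3LYP-D3(BJ)/def2-SVP gives a barrier, counted from the separated molecules, that is 4.6 kcal/mol higher, in electronic energy in the gas phase.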